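Start with what sits on the reacting atoms in `C1[N:7]=[N:5]1.C[N:6](C)[C:3](=O)O>>C[N:6](C)[N:5]1C[N:7]1[C:3](=O)O`. N7 and N5 are the two nitrogens of a three-membered ring. They are joined by a double bond, and a methylene carbon closes the ring, so neither nitrogen carries a group of its own. In the other partner, N6 carries two methyl groups and is bonded to C3. Besides N6, C3 carries a carbonyl oxygen and a hydroxyl group.

Comparing the two sides of the arrow shows what has to change. N7-C3 forms, N5-N6 forms, N6-C3 breaks, and N7-N5 drops to a single bond. The dimethylamino group moves from C3 to N5, and the carbon with its carbonyl oxygen and hydroxyl group ends on N7. The three-membered ring is still there in the drawn product. At the transition state the reacting atoms form a ring of four atoms.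

What would a chemist guess from the drawing alone? From these structures one would expect C3 to be the place where attack begins. The forecaster reasoned that N7 could add to that carbon much as an amine adds to an acid derivative. It thought the lone pair of N6 was tied up with the carbonyl, so N5-N6 should lag behind N7-C3. The forecaster argued that N6-C3 would loosen only once N7 had pushed C3 toward a tetrahedral arrangement. It pictured a saddle point with N7-C3 ahead, N6-C3 stretched and N5-N6 only starting to form. The forecaster concluded that the transition state would be late. It expected the loss of N6 from C3 and its capture by N5 to come beyond the saddle point. The forecaster inferred that the path would run in two stages through one saddle point. The forecaster reasoned that the barrier would have to pay for cutting a conjugated carbon-nitrogen bond. It expected poor overlap in the tight array of four atoms and poor donors in the ring nitrogens.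

Now to the calculation. Throughout what comes next, barriers are counted from the complex of the two partners; unless something else is named they are given in electronic energy, in the gas phase, at B3LYP-D3(BJ)/def2-SVP. By bond order is meant the Wiberg bond order in the IAO basis, by charge the IAO charge.

Where along the path does the transition state lie? The transition state comes at 38% of the stretch of the path in which the bonds change. Look at the ring of four atoms there: at 38% of the stretch of the path in which the bonds change the electronic energy at B3LYP-D3(BJ)/def2-SVP in the gas phase is 66.2 kcal/mol above the complex of the two partners, with N7-C3 at 1.85 Å (bond order 0.45), N5-N6 at 1.81 Å (0.62), N6-C3 at 1.60 Å (0.74). On its position, the blind forecast that the transition state would be late does not hold: judged by how far the bond changes have come, the transition state is central. Judged by bond order, the picture of a saddle point with N7-C3 ahead and N5-N6 only starting to form does not hold either: N5-N6 is further along there.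

How high is that point? The saddle point has a barrier in electronic energy above the complex of the two partners at B3LYP-D3(BJ)/def2-SVP in the gas phase that comes to 66.2 kcal/mol. Beside it stands a barrier in electronic energy above the complex of the two partners at ωB97M-V/def2-TZVP//B3LYP-D3(BJ)/def2-SVP in the gas phase that comes to 68.4 kcal/mol. For the height of the saddle point, the blind forecast of 45.0 kcal/mol for the barrier in electronic energy above the complex of the two partners at B3LYP-D3(BJ)/def2-SVP in the gas phase was 21.2 kcal/mol too low.

Now compare the bonds in the ring at that same point. Bond by bond, N7-C3 and N6-C3 are about equally far along at the transition state, and at the transition state, N5-N6 is further along than N6-C3.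

Do the bonds change together or one after the other? N7-C3 reaches half of its change at 42% of the stretch of the path in which the bonds change, N5-N6 reaches half of its change at 33% of that stretch, and N6-C3 reaches half of its change at 52% of that stretch. The blind forecast that N7-C3 would change before N5-N6 along the path has the numbers leaning against it: they put N5-N6 ahead, though not by enough on every measure for a firm call. The shape of the whole path comes next: the forecast that the path would run in two stages does not hold: the path has a single stage.

Past the saddle point, look again at the same atoms: at 99% of the stretch of the path in which the bonds change the electronic energy at B3LYP-D3(BJ)/def2-SVP in the gas phase is 34.6 kcal/mol above the complex of the two partners, with N7-C3 at 1.46 Å (bond order 0.94), N5-N6 at 1.44 Å (0.99), N6-C3 at 2.18 Å (0.11). The point at 99% of that stretch is not the path's end: its energy stands 12.1 kcal/mol above the minimum at the product end of the path. The calculation gives a reaction energy of 22.5 kcal/mol in electronic energy between the minima at the two ends of the path at B3LYP-D3(BJ)/def2-SVP in the gas phase.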